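`[H]/N=[CH:3]/[N:8](C)/[CH:2]=[CH:7]/O`

Start with the ring of four atoms in which the bonds change: at the saddle point of this step it is made up of C3, N8, C2 and C7, and the step as drawn is `[H]/N=[CH:3]/[N:8](C)/[CH:2]=[CH:7]/O>>[H]/N=[CH:3]/[CH:7](O)/[CH:2]=[N:8]/C`.

What do you read off the left side? N8 carries a methyl group and holds two carbons, C3 and C2. C3 has a double bond to a nitrogen with a hydrogen on it, and C2 has a double bond to C7, which bears a hydroxyl group. And the right side? C3 now sits on C7, and N8 keeps C2 and its methyl group. So the new bond is C3-C7, and N8-C3 breaks. N8-C2 rises to a double bond, and C2-C7 drops to a single bond.

Where was the geometry found? The saddle point and the minima on both sides were optimised at B3LYP-D3(BJ)/def2-SVP in the gas phase, and every other level here is a single point on those geometries. That leaves you two open questions. How high is this saddle point? And how far does that number differ from level to level?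

Barriers are counted from the minimum at the reactant end of the path; unless something else is named they are given in electronic energy, in the gas phase, at B3LYP-D3(BJ)/def2-SVP. Start at the level of the geometry, where the calculation has a barrier of 62.5 kcal/mol in electronic energy above the minimum at the reactant end of the path at B3LYP-D3(BJ)/def2-SVP in the gas phase. What does the next level give? A single point there brings a barrier of 61.4 kcal/mol in electronic energy above the minimum at the reactant end of the path at M06-2X/def2-TZVP//B3LYP-D3(BJ)/def2-SVP in the gas phase. And the third level? On those geometries you get a barrier of 59.9 kcal/mol in electronic energy above the minimum at the reactant end of the path at ωB97M-V/def2-TZVP//B3LYP-D3(BJ)/def2-SVP in the gas phase.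

Now turn to the two ends of the path. What separates them? Taking the levels in that order, the calculation opens with an 8.6 kcal/mol reaction energy in electronic energy between the minima at the two ends of the path at B3LYP-D3(BJ)/def2-SVP in the gas phase. Next comes a 6.0 kcal/mol reaction energy in electronic energy between the minima at the two ends of the path at M06-2X/def2-TZVP//B3LYP-D3(BJ)/def2-SVP in the gas phase. The last single point yields a 3.8 kcal/mol reaction energy in electronic energy between the minima at the two ends of the path at ωB97M-V/def2-TZVP//B3LYP-D3(BJ)/def2-SVP in the gas phase.

Only now set the barriers side by side, with the geometry's own level as the reference. What does the first single point do? Set against B3LYP-D3(BJ)/def2-SVP, M06-2X/def2-TZVP//B3LYP-D3(BJ)/def2-SVP lowers the barrier, counted from the minimum at the reactant end of the path, by 1.1 kcal/mol, both in electronic energy in the gas phase. And the second one? Set against B3LYP-D3(BJ)/def2-SVP, ωB97M-V/def2-TZVP//B3LYP-D3(BJ)/def2-SVP lowers the barrier, counted from the minimum at the reactant end of the path, by 2.6 kcal/mol, both in electronic energy in the gas phase.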